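Start with the bonds you have to make and break in `C[Si](C)(C)[C@@H:4]1[C:3](=O)[CH:2]=[C:6]1CC#N>>C[Si](C)(C)/[CH:4]=[C:6](/CC#N)[CH:2]=[C:3]=O`. C3-C4 breaks. C3-C2 rises to a double bond, C6-C4 rises to a double bond, and C2-C6 drops to a single bond. Does any pair of unbonded atoms get joined? No: you have one bond lost and three bonds changing order, all among the same ring atoms.

What do you have at the start? Walk round the four-membered ring of the reactant: C2, C3, C4, C6, and back to C2. C3 is the carbonyl carbon, with its oxygen outside the ring. C2 carries one hydrogen and is doubly bonded to C6, and C6 carries the cyanomethyl group. C4 carries one hydrogen and the trimethylsilyl group, and it is the one stereocentre of the reactant as drawn. So the bond that breaks joins the carbonyl carbon to the carbon bearing silicon.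

What do you have at the end? Cut C3-C4 and the ring is gone, leaving an open chain that runs C4, C6, C2, C3, oxygen. C3 has double bonds to both C2 and its oxygen. That end of the chain is a ketene. C4 and C6 are joined by a double bond, C4 keeps its hydrogen and silyl group, and C6 keeps the cyanomethyl group. The stereocentre at C4 is gone from the drawing, and a double-bond geometry takes its place: across C6-C4 the product as drawn has the trimethylsilyl group on the same side as the ketene arm, opposite the cyanomethyl group. What about the cyano group and the methyl groups on silicon? Their bonds stand untouched in both drawings. You have a ring opening, then, with one reactant and one product. How high is the barrier to it?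

Energies are electronic, at B3LYP-D3(BJ)/def2-SVP; the barrier is counted from the minimum at the reactant end of the path; each number in a solvent rests on single points at the gas-phase geometries and is set against the gas phase; 0.5 kcal/mol or less counts as about the same. The calculation gives this ring opening a barrier of 21.6 kcal/mol in the gas phase. Acetonitrile raises the barrier by 1.1 kcal/mol in the conductor-like model and raises it by 1.2 kcal/mol in SMD. Toluene raises the barrier by 0.6 kcal/mol in the conductor-like model and raises it by 0.8 kcal/mol in SMD. In the conductor-like model the barrier comes out about the same in acetonitrile and in toluene: 0.5 kcal/mol apart. The charges are IAO charges. As drawn, the labelled atoms are C2, C3, C4 and C6, and at them C3-C4 breaks, C3-C2 and C6-C4 rise to double bonds, and C2-C6 drops to a single bond. Signs aside, the labelled atoms bear 0.20 e more charge at the transition state than at the reactant end of the path. Of every 100 steps computed alike whose labelled atoms bear over 0.10 e more charge, signs aside, at the transition state, acetonitrile in the conductor-like model lowers the barrier in 64, leaves it about the same in 20 and raises it in 16: this step is one of the 16 with the higher barrier; in SMD acetonitrile raises this step's barrier.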